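On the board stands the step as drawn: `FC(F)[C:6](=[CH2:1])[CH2:5][O:2][C:8]#[N:7]>>FC(F)[C:6]([CH2:1][N:7]=[C:8]=[O:2])=[CH2:5]`. The forecaster pictured the allyl part moving from oxygen to nitrogen around a loop through C1, C6, C5, O2, C8 and N7. As drawn, from left to right, this step is a [3,3]-sigmatropic rearrangement of an allylic cyanate or thiocyanate to an isocyanate or isothiocyanate.

What does the drawing itself tell us? In the reactant C5 carries O2, O2 is joined to C8, and C8 is triply bonded to N7. C1 and C6 share a double bond, and C6 also bears the difluoromethyl group. In the product N7 sits on C1, C8 stands between N7 and O2 in the cumulated isocyanate unit, and the double bond now lies between C5 and C6. So N7-C1 forms and O2-C5 breaks in the same step. Along the way C8-O2 rises to a double bond, N7-C8 drops to a double bond, C5-C6 rises to a double bond and C6-C1 drops to a single bond.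

Now let us follow the forecaster's argument from these structures. The forecaster reasoned that the triple bond would simply slide into the cumulated arrangement of the isocyanate. It judged that the isocyanate should be considerably more stable than the cyanate, so the step should run strongly downhill. It reasoned that this should keep the barrier down. The forecaster expected the difluoromethyl group on C6 to push the barrier up again. It argued that the electron withdrawal of that group should disfavour the partial positive charge on the allyl part as the carbon-oxygen bond stretches. The forecaster reasoned that a strongly downhill step should have a transition state resembling the reactant. The carbon-oxygen bond should be only moderately stretched at that point, and the nitrogen-carbon bond should still be long. The forecaster guessed a figure for the barrier and a length for each of those two bonds. The forecaster concluded that the transition state should be early.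

Now we open the calculation and take the two drawn bonds in turn. For the bond that breaks, the calculation starts with O2-C5 measuring 1.47 Å at the reactant end of the path and reaches O2-C5 measuring 1.99 Å at the transition state. The forecast of 1.95 Å for O2-C5 came out 0.04 Å too short, which counts as a hit.

The new bond ends with N7-C1 measuring 1.44 Å at the product end of the path, and the optimised structure of the saddle region has N7-C1 measuring 2.38 Å at the transition state. The forecast of 2.10 Å for N7-C1 came out 0.28 Å too short.

How far has each bond travelled by that point? The charges are IAO charges and the bond orders are of Wiberg's kind, in the IAO basis, at B3LYP-D3(BJ)/def2-SVP. The two drawn bonds carry a bond order of 0.20 for N7-C1 at the transition state and a bond order of 0.38 for O2-C5. The cyanate part of the ring carries a bond order of 1.50 for C8-O2 and a bond order of 2.39 for N7-C8. The allyl part carries a bond order of 1.36 for C5-C6 and a bond order of 1.55 for C6-C1. N7-C1 stands at 20% of its change in bond order, and O2-C5 stands at 56% of its change in bond order. The two forming and breaking bonds have made 38% of their change in bond order on average. The blind forecast that the transition state would be early holds: the transition state is early. O2-C5 is further along than N7-C1 at the transition state. The path has a single stage.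

We can also look at the two ends of the cyanate unit. The calculation sets a charge of -0.29 e on O2 at the reactant end of the path beside a charge of -0.37 e on O2 at the transition state. At the other end it sets a charge of -0.31 e on N7 at the reactant end of the path beside a charge of -0.39 e on N7 at the transition state.

That leaves the energies, so we fix our convention on the board: energies are given in electronic energy at ωB97M-V/def2-TZVP//B3LYP-D3(BJ)/def2-SVP in the gas phase and a barrier is counted from the reactant at its lowest located minimum, unless something else is named. Between the two ends of the step, the calculation gives a reaction energy that comes to -28.1 kcal/mol in electronic energy between the reactant and the product, each at its lowest located minimum at ωB97M-V/def2-TZVP//B3LYP-D3(BJ)/def2-SVP in the gas phase.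

What does a continuum medium do to the climb? At B3LYP-D3(BJ)/def2-SVP, in electronic energy, a conductor-like polarizable continuum model of toluene in place of the gas phase moves the barrier, counted from the reactant at its lowest located minimum, by 0.2 kcal/mol: the two values count as about the same. At B3LYP-D3(BJ)/def2-SVP, in electronic energy, a conductor-like polarizable continuum model of acetonitrile in place of the gas phase moves the barrier, counted from the reactant at its lowest located minimum, by 0.4 kcal/mol: the two values count as about the same. At B3LYP-D3(BJ)/def2-SVP, in electronic energy, the SMD (solvation model based on density) continuum model of acetonitrile in place of the gas phase lowers the barrier, counted from the reactant at its lowest located minimum, by 1.4 kcal/mol.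

How high is the climb itself? Level after level on the same structures (the saddle point and the minima on both sides, from B3LYP-D3(BJ)/def2-SVP), the barrier in electronic energy above the reactant at its lowest located minimum in the gas phase reads 16.1 kcal/mol at B3LYP-D3(BJ)/def2-SVP, 14.5 kcal/mol at B3LYP-D3(BJ)/6-31G(d), 16.6 kcal/mol at PBE0-D3(BJ)/def2-TZVP, 19.4 kcal/mol at ωB97X-D/6-311+G(d,p) and 19.6 kcal/mol at ωB97M-V/def2-TZVP. The blind forecast of 24.0 kcal/mol for the barrier in electronic energy above the reactant at its lowest located minimum at ωB97M-V/def2-TZVP//B3LYP-D3(BJ)/def2-SVP in the gas phase came out 4.4 kcal/mol too high.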